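What would someone think on seeing only `N[O:7]/[C:4](=[CH:5]\[CH2:6]O)[NH2:3]` and its two products, `O/[CH:6]=[CH:5]/[C-:4]=[NH2+:3]` and `N[OH:7]`? The forecaster pictured a cyclic elimination in which O7 would leave C4 while pulling H6 off C6. It reasoned that the hydrogen would have to move across a ring of only five atoms, and it expected a bent and uncomfortable arrangement at the saddle point.

What did the forecaster make of the product? The forecaster thought that C4 would be left with two bonds and a lone pair. It reasoned that the neighbouring amino group would do the main work of making such a carbon tolerable. The forecaster judged that a species of this kind should lie high above an ordinary closed-shell molecule, so it expected a strongly uphill step. The forecaster inferred that the transition state should be late. It expected H6 to have largely arrived at O7, and it expected C6-H6 to be stretched beyond the middle of its rupture.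

What did the forecaster expect of the barrier? It held that the cost of breaking two bonds would be offset only in part by the new bond to O7 and by the conjugation in the product. The barrier was expected to be high.

What do the drawn structures say by themselves? O7-H6 forms, C4-O7 breaks and C6-H6 breaks. The reacting atoms O7, C4, C5, C6 and H6 make up the five-membered ring of the transition state. The product side holds two molecules.

What does the geometry look like at the saddle point? The calculation gives 1.09 Å for O7-H6 and 1.59 Å for C4-O7 and 1.75 Å for C6-H6 at the transition state.

How far has each bond changed there? A word on the measure: bond orders are Wiberg bond orders in the IAO basis and charges are IAO charges, at B3LYP-D3(BJ)/def2-SVP on the data set's geometries. The calculation finds O7-H6 with a bond order of 0.58 at the transition state, C4-O7 with a bond order of 0.68 and C6-H6 with a bond order of 0.24. On the share of each change: O7-H6 has made 66% of its change in bond order, and C6-H6 has made 74% of its change in bond order. For the bond from carbon to the leaving oxygen, C4-O7 has made 31% of its change in bond order. Over all three, on average the three forming and breaking bonds stand at 57% of their change in bond order.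

What happens in the carbon skeleton and at nitrogen? The calculation gives C4-C5 with a bond order of 1.45 and C6-C5 with a bond order of 1.41, beside C4-N3 with a bond order of 1.23.

How are the energies counted? For all that come next, barriers are counted from the reactant as the data set optimised it on its own; unless something else is named they are given in electronic energy, in the gas phase, at B3LYP-D3/TZVP. The energies are the RGD1 data set's own, at B3LYP-D3/TZVP; the set assigned the saddle point to this reaction with a trained classifier and reports no path followed from it at a DFT level; bond orders and charges are ours, at B3LYP-D3(BJ)/def2-SVP on the data set's geometries.

How high is the climb? The calculation gives an 80.5 kcal/mol barrier in electronic energy at B3LYP-D3/TZVP in the gas phase (above the reactant as the data set optimised it on its own). Between the two sides it gives a reaction energy of 39.4 kcal/mol in electronic energy at B3LYP-D3/TZVP in the gas phase (between the molecules of the two sides, each as the data set optimised it on its own). For the back reaction it gives a reverse barrier of 41.1 kcal/mol in electronic energy at B3LYP-D3/TZVP in the gas phase (above the separate products, each as the data set optimised it on its own).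

What became of the guesses? On the barrier: the blind forecast of 52.0 kcal/mol for the barrier in electronic energy at B3LYP-D3/TZVP in the gas phase (above the reactant as the data set optimised it on its own) came out 28.5 kcal/mol too low. On the look of the saddle point: the blind forecast that the transition state would be late does not hold: this is a central transition state. On the new bond to oxygen: the blind forecast of 1.12 Å for O7-H6 at the transition state came out 0.03 Å too long, which counts as a hit. On the bond from carbon to the hydrogen: the forecast of 1.48 Å for C6-H6 came out 0.27 Å too short.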